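What stands on each reacting atom can be taken straight from the drawings. In one reactant, `COC(=O)[C:9]#[N+:8][N-:7]C`, C9 carries a methyl ester group, whose carbonyl carbon is its direct neighbour, and C9 is triple-bonded to N8. N8 bears a formal positive charge and has no substituent of its own. Its other neighbour, N7, bears a formal negative charge and a methyl group. In the other reactant, `CC(=O)[N:5]=[C:1]=[S:2]`, N5 carries an acetyl group and is double-bonded to C1, and C1 is double-bonded in turn to S2. C1 has no further substituent.

Written out with its labels, the step is `COC(=O)[C:9]#[N+:8][N-:7]C.CC(=O)[N:5]=[C:1]=[S:2]>>COC(=O)[c:9]1[n:8][n:7](C)[c:1](=[S:2])[n:5]1C(C)=O`. The step drawn here, read from left to right, is a 1,3-dipolar cycloaddition of a nitrile imine to an isothiocyanate. This way round at the carbon-nitrogen double bond is one of several ways in which these two partners could add: at either double bond of the isothiocyanate group, and either way round at each; calculation alone does not settle which way such partners take in an experiment.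

The two bonds that form are C9-N5 and N7-C1. The product as drawn, `COC(=O)[c:9]1[n:8][n:7](C)[c:1](=[S:2])[n:5]1C(C)=O`, contains a five-membered ring. That ring runs through C9, N8, N7, C1 and N5, and S2 stays outside it on C1. N5-C1 drops to a single bond, and C9-N8 drops from a triple to a double bond. The formal charges on N8 and N7 of the reactant are absent from the product as drawn. The methyl group remains on N7, the acetyl group on N5 and the ester group on C9.

The path can now be followed from the reactant end. The setting, unless another is named: electronic energy, B3LYP-D3(BJ)/def2-SVP, the gas phase, with a barrier measured from the complex of the two partners. Bond orders are Wiberg bond orders in the IAO basis and charges are IAO charges.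

The atom pairs to look at are C9 with N5 and N7 with C1, and in the calculation the point at 26% of the stretch of the path in which the bonds change has an electronic energy at B3LYP-D3(BJ)/def2-SVP in the gas phase of 15.2 kcal/mol above the complex of the two partners, with 2.38 Å for C9-N5 (bond order 0.12), 2.24 Å for N7-C1 (0.22).

Where does the transition state lie? The transition state lies at 32% of the stretch of the path in which the bonds change.

How high is it? The climb comes out as a barrier of 15.5 kcal/mol in electronic energy above the complex of the two partners at B3LYP-D3(BJ)/def2-SVP in the gas phase. Beside it stands a barrier of 17.9 kcal/mol in electronic energy above the complex of the two partners at ωB97M-V/def2-TZVP//B3LYP-D3(BJ)/def2-SVP in the gas phase.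

How far have the two forming bonds come at that point? Early or late is judged here by the bond orders: on average the two forming bonds have come 19% of their way at the transition state (early under 40%, late over 60%), which makes it early; the place on the way, in per cent of the stretch, is a second measure.

Along the path the bonds change in one stage.

The next look goes back to the ring atoms C9, N5, N7 and C1, where the point at 98% of the stretch of the path in which the bonds change has an electronic energy at B3LYP-D3(BJ)/def2-SVP in the gas phase of 46.5 kcal/mol below the complex of the two partners, with 1.53 Å for C9-N5 (bond order 1.02), 1.41 Å for N7-C1 (1.17).

At 98% of that stretch the path is not yet at its end: the energy there lies 19.0 kcal/mol above the minimum at the product end of the path. The calculation gives a reaction energy that comes to -65.5 kcal/mol in electronic energy between the minima at the two ends of the path at B3LYP-D3(BJ)/def2-SVP in the gas phase.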